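`CS(=O)(=O)[N:2]=[N+:8]=[N-:7].c1coc([C:4]#[CH:9])c1`

In `CS(=O)(=O)[N:2]=[N+:8]=[N-:7]` the methylsulfonyl group sits directly on N2, the azide nitrogen that bonds to C9 in `CS(=O)(=O)[N:2]=[N+:8]=[N-:7].c1coc([C:4]#[CH:9])c1>>CS(=O)(=O)[n:2]1[n:8][n:7][c:4](-c2ccco2)[cH:9]1`. In `[N-:7]=[N+:8]=[N:2]c1ccccc1Cl` the same position carries a 2-chlorophenyl group. N8 stands between N2 and N7, the other end of the azide. The alkyne `[CH:9]#[C:4]c1ccco1` is common to both reactions: C4 carries the furan ring, and C9, the terminal carbon, carries hydrogen. N2-C9 and N7-C4 form in the same step. The varied group thus stands on an atom that gains a bond. The products `CS(=O)(=O)n1cc(-c2ccco2)nn1` and `Clc1ccccc1-n1cc(-c2ccco2)nn1` each carry a five-membered ring of three nitrogen atoms and two carbon atoms.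

The forecaster pictured the furyl alkyne as the electron donor and the azide as the acceptor. The forecaster judged that the aryl ring would stabilise its azide somewhat and keep it only moderately electrophilic. The forecaster mistook N2 for the electrophilic end, which in an azide is the terminal nitrogen N7, and reasoned that a sulfonyl group on N2 would pull down the empty orbital of the dipole and make N2 a much better electrophilic terminus toward C9. The forecaster also reasoned that this group would give the linear azide little conjugative stabilisation, so bending it should cost less. On both counts the forecaster expected the methylsulfonyl member to have the lower barrier by a clear margin, and it guessed a figure for that margin.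

The setting, unless another is named: electronic energy, ωB97M-V/def2-TZVP//B3LYP-D3(BJ)/def2-SVP, the gas phase, with a barrier measured from the separated molecules. The blind forecast that the methylsulfonyl member would have the lower barrier does not hold: the barrier in electronic energy above the separated molecules at ωB97M-V/def2-TZVP//B3LYP-D3(BJ)/def2-SVP in the gas phase for the methylsulfonyl member, 19.0 kcal/mol, is higher than that for the 2-chlorophenyl member, 16.8 kcal/mol. The barrier in electronic energy above the separated molecules at ωB97M-V/def2-TZVP//B3LYP-D3(BJ)/def2-SVP in the gas phase of the 2-chlorophenyl member lies 2.2 kcal/mol below that of the methylsulfonyl member. As for the size of the gap, the blind forecast of 4.0 kcal/mol for the gap by which the methylsulfonyl member would lie below the other, both barriers taken in electronic energy above the separated molecules at ωB97M-V/def2-TZVP//B3LYP-D3(BJ)/def2-SVP in the gas phase, came out 6.2 kcal/mol too large.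

The transition states come next. By bond order is meant the Wiberg bond order in the IAO basis, by charge the IAO charge, at B3LYP-D3(BJ)/def2-SVP. The varied group stands on N2. The bond to ask about now is N2-C9, then N7-C4 at the other end of the azide. In the optimised structures, N2-C9 at the transition state of the methylsulfonyl member, 2.16 Å, is shorter than N7-C4, 2.24 Å, and N7-C4 at the transition state of the 2-chlorophenyl member, 2.21 Å, is longer than N2-C9, 2.16 Å. The two members are about the same in the N2-C9 distance, the N7-C4 distance, the charge on C9 and the charge on C4, all at the transition state. Turning to the progress of each bond, N2-C9 and N7-C4 are about equally far along at the transition state of the methylsulfonyl member, and at the transition state of the 2-chlorophenyl member, N2-C9 and N7-C4 are about equally far along. On the position along the path, the transition state is early in both members.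

Charge is the next thing to compare, beginning at the substituted nitrogen. The charge on N2 at the transition state of the methylsulfonyl member, -0.45 e, is more negative than that at the transition state of the 2-chlorophenyl member, -0.17 e. At the other end of the azide, the charge on N7 at the transition state of the 2-chlorophenyl member, -0.14 e, is more negative than that at the transition state of the methylsulfonyl member, -0.10 e.

The step ends at the ring products, and there the reaction energy in electronic energy between the separate, relaxed molecules of the two sides at ωB97M-V/def2-TZVP//B3LYP-D3(BJ)/def2-SVP in the gas phase for the methylsulfonyl member, -67.7 kcal/mol, is higher than that for the 2-chlorophenyl member, -75.1 kcal/mol. The barriers can also be read at the level of the geometries. The barrier in electronic energy above the separated molecules at B3LYP-D3(BJ)/def2-SVP in the gas phase for the methylsulfonyl member, 13.1 kcal/mol, is higher than that for the 2-chlorophenyl member, 12.0 kcal/mol.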